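In `C[C:1]#[N+:5][N-:9][C:7](c1cc(F)cc(F)c1)=[C:10](C)[CH3:4]>>C/[CH:1]=[N:5]/[N:9]=[C:7](/c1cc(F)cc(F)c1)[C:10](C)=[CH2:4]` the bond to be made is H4-C1 and the bond to be broken is H4-C4. The step drawn here, read from left to right, is a [1,6] shift of hydrogen from a methyl group, cis to the dipole on the far carbon of the vinyl group, to the nitrile carbon of an N-vinyl nitrile imine, giving an azine. This shift is one of two rival steps of this nitrile imine, and this calculation does not show it to beat the other, ring closure to a 4H-pyrazole. The reacting backbone of the reactant is an open chain of six atoms, running C1, N5, N9, C7, C10, C4. C1 carries a methyl group and no hydrogen, and a triple bond joins it to N5, which bears the formal positive charge. N5 is singly bonded to N9, which bears the formal negative charge and is singly bonded to C7. C7 carries a difluorophenyl ring, with both fluorines meta to the point of attachment, and a double bond joins it to C10. C10 carries two methyl groups: one is unlabelled, and the other is C4, with three hydrogens, among them H4. In the product the formal charges are gone. C1 now bears the former H4 beside its methyl group, and C1-N5 drops from a triple to a double bond. C7-N9 rises to a double bond, C10-C7 drops to a single bond, and C4-C10 rises to a double bond, which makes C4 a methylene end with two hydrogens. Both barriers are electronic energies in the gas phase, counted from the reactant at its lowest located minimum, on geometries from B3LYP-D3(BJ)/def2-SVP. Between B3LYP-D3(BJ)/def2-SVP and ωB97M-V/def2-TZVP this step's barrier moves by +2.4 kcal/mol: from 22.3 kcal/mol to 24.7 kcal/mol. Of its class 99 steps are computed alike: for them that move has a median of +1.3 kcal/mol, and eight of ten lie between -0.2 kcal/mol and +2.3 kcal/mol: this step lies over the upper end of that span. The class's median move, +1.3 kcal/mol, is smaller than the allowance, so it is the allowance that counts; take what B3LYP-D3(BJ)/def2-SVP gives for the barrier of a next step computed alike, add the class's median, and the result estimates the ωB97M-V/def2-TZVP barrier within an allowance of 1.5 kcal/mol: it held in eight of ten or more of these steps. With nothing added this step's barriers at B3LYP-D3(BJ)/def2-SVP and at ωB97M-V/def2-TZVP lie 2.4 kcal/mol apart; after the median is added the sum, 23.6 kcal/mol, stands 1.1 kcal/mol away, within the allowance; that allowance is the span's longer side from the median: a step can lie beyond the end nearer the median and within the allowance. This step is itself among the 99 steps counted.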